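Before anything else, look at the reaction on the board: `CCC[NH2+:2][C@@:9]([O-:6])(C1(CCCCC1)c1ccc(c([C@H]2O[C@H]([C@H](O)[C@H](O)[C@@H]2O)C)c1)OC)OCC(F)(F)F.[nH:7]1cccc[c:5]1=[O:8]>>C(C(F)(F)F)O[C@:9]([OH:6])(C1(CCCCC1)c1ccc(OC)c([C@@H]2[C@@H](O)[C@H]([C@@H](O)[C@@H](O2)C)O)c1)[NH:2]CCC.[OH:8][c:5]1cccc[n:7]1`. The forecaster pictured the pyridone as a partner that gives with one end and takes with the other. As drawn, the step is a proton relay through 2-pyridone that turns a zwitterionic tetrahedral adduct into the neutral form.

What can you read off the drawing? On the left, N2 bears a formal positive charge and carries H2, while O6 bears a formal negative charge and sits on C9. That same carbon also carries a trifluoroethoxy group and a cyclohexane ring with an aryl group on it. The pyridone has H7 on N7 and O8 on C5. Two bonds form, O6-H7 and H2-O8, and two break, N2-H2 and N7-H7. Both molecules on the right are neutral.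

What should those charges do? The forecaster expected a charge-separated reactant to be very poorly stabilised in the gas phase. It reasoned that O6 should remain by far the strongest base present, even with the trifluoroethoxy group and the neighbouring ammonium centre tempering it. It assumed that the N7-H7 bond would be polarised towards O6 in the reactants. It also assumed that two strong contacts would hold the partners together.

How much would the heavy atoms have to move? The forecaster concluded that the reactants would be set up for transfer and that little heavy-atom reorganisation would be needed. That reasoning fixed its guess for the barrier.

And the two protons? The forecaster expected H7 to move to O6 ahead of the other proton, driven by the alkoxide. O6-H7 should therefore be close to a normal hydroxyl bond at the transition state. The forecaster argued that the ammonium proton should hang back, because O8 would become a good acceptor only once the ring gained pyridonate character. H2-O8 should therefore remain a short contact at the transition state.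

Now turn to the calculation. Barriers count from the minimum on the reactant side, as gas-phase electronic energy; in that minimum the molecules lie together as a single complex. Both energies and geometries were computed with a neural network potential named OrbMol v2.

Where do the two sides stand in energy? The step has a reaction energy of -2.6 kcal/mol from start to end of the path, where the products remain together as one complex. How high is the climb? The computation shows a barrier of 3.5 kcal/mol. The blind guess of 2.0 kcal/mol for the barrier lies 1.5 kcal/mol under the calculated value. The barrier starts from a single arrangement and conformer of the partners, and a lower one may exist.

Next comes the geometry, and you can take the two bonds that break as your entry. The reactant has N2-H2 at 1.04 Å at the reactant end of the path and N7-H7 at 1.05 Å at the reactant end. Compare the saddle point: N7-H7 at the saddle point, 1.34 Å, is longer than N2-H2, 1.09 Å. The bond orders are Wiberg values, computed with GFN2-xTB. In those terms you find N2-H2 with a bond order of 0.72 at the saddle and N7-H7 with a bond order of 0.37. The bonds that form appear in the same structure, with O6-H7 with a bond order of 0.49 and H2-O8 with a bond order of 0.17. Two carbon-oxygen bonds belong to this structure as well: C9-O6 with a bond order of 1.16 and O8-C5 with a bond order of 1.39.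

What do the new oxygen-hydrogen bonds measure in the product? There you have O6-H7 at 0.99 Å at the product end of the path and H2-O8 at 1.00 Å at the path's end.

Now look at O6 in the saddle point, where the computed structure has O6-H7 at 1.16 Å at the saddle. The forecast of 1.15 Å for O6-H7 is 0.01 Å shorter than the calculated value.

And at the other oxygen? The same structure shows H2-O8 measuring 1.53 Å in the transition state. The forecast of 1.40 Å for H2-O8 is 0.13 Å shorter than the calculated value. The potential was trained to match ωB97M-V/def2-TZVPD. To match DFT on steps of this kind, the energy of the saddle point was lowered by three tenths of a kcal/mol. The electronic energies hold no zero-point energy, while a hydrogen moves in this step.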